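Which bonds have to be made and broken, and between which labelled atoms, in `C[CH:2]=[C:6]=O.C1CO[CH:8]=[CH:4]C1>>C[C@@H:2]1[C:6](=O)[C@H:4]2CCCO[C@@H:8]12`?

As drawn, from left to right, this step is a [2+2] cycloaddition of a ketene with an alkene to a cyclobutanone.

Two bonds are new on the product side: C2-C8 forms, and C6-C4 forms. No bond is lost outright. C2-C6 drops to a single bond, and C4-C8 drops to a single bond.

What are the two molecules on the left? The ketene `C[CH:2]=[C:6]=O` has a methyl group on C2, and C6 is the carbon double-bonded to oxygen. The alkene `[CH:4]1=[CH:8]OCCC1` is a six-membered ring of five carbons and one oxygen. Its double bond is C4-C8, with the ring oxygen on C8 and a ring methylene group on C4.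

What stands on the right? The product `C[C@@H:2]1[C:6](=O)[C@H:4]2CCCO[C@@H:8]12` is one molecule in which a four-membered ring and a six-membered ring share a bond. The new ring runs through C2, C6, C4 and C8, and the shared bond is C4-C8.

Which end of the ketene meets which end of the alkene? C2-C8 joins the methyl-bearing carbon to the oxygen-bearing ring carbon. C6-C4 joins the carbonyl carbon to the ring carbon bearing the methylene group.

What does the drawing fix at the new ring? C2, C4 and C8 each carry one hydrogen, and each is drawn with a defined configuration.

In this class two molecules become one; each reaction energy is the difference between the separate, relaxed molecules of the two sides: what the product side has, less what the reactant side has; everything here is at B3LYP-D3(BJ)/def2-SVP in the gas phase, the geometries and harmonic frequencies too; free energies are for ideal gases at 298.15 K, each species at 1 atm.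

This step's reaction energy is -24.6 kcal/mol in electronic energy and -7.5 kcal/mol in free energy: a correction of +17.1 kcal/mol.

The entropy term alone comes to +14.4 kcal/mol: the product is one molecule where two moved and turned freely, and that motion is now vibration; zero-point energy and thermal enthalpy make up the other +2.7 kcal/mol of the correction.

Across all classes, over 22,021 computed steps in which two molecules become one (none larger than 28 non-hydrogen atoms), the median correction is +18.1 kcal/mol, four in five from +16.1 kcal/mol to +19.7 kcal/mol; for a similar step of a class not counted here: add 18.1 kcal/mol to its electronic reaction energy; margin 2.0 kcal/mol. That count is mostly of cycloadditions, though, and a whole class of any kind can lie outside its margin, often at about 15 kcal/mol.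

The 85 steps counted for this class have their median correction at +17.1 kcal/mol, and four in five of the corrections lie between +16.0 kcal/mol and +18.3 kcal/mol; this step's own correction lies inside that range.

To estimate the reaction energy in free energy of a further step of this class, add 17.1 kcal/mol to its electronic reaction energy and allow 1.2 kcal/mol, that range's farthest reach from its median; a margin here is on the correction alone, not on the reaction energy's own accuracy.

This step by the coarser rule: -6.5 kcal/mol, against -7.5 kcal/mol from the calculation, a gap of 1.0 kcal/mol, inside that rule's margin of 2.0 kcal/mol.

With the class's median, -24.6 kcal/mol plus 17.1 kcal/mol, the estimate for this step, -7.5 kcal/mol, meets the computed value to the tenth; of the two the class's rule lands nearer.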